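The question is how high the barrier of the step `CC[C:5](=O)[O:6]/[CH:1]=[N:4]/C1CCCC1>>CC[C:5](=O)[N:4](C1CCCC1)[CH:1]=[O:6]` lies, and how far that number differs from level to level.

N4-C5 has to form and O6-C5 has to break. In the reactant, C5 is the carbonyl carbon of a propanoyl group and carries O6. O6 is bonded to C1, and C1 bears one hydrogen and a double bond to N4. N4 carries the cyclopentyl ring. In the product, N4 holds three single bonds: to C5, to C1 and to the ring. C1 keeps its hydrogen and stays bonded to O6. C1-O6 rises to a double bond, and C1-N4 drops to a single bond. The propanoyl group has passed from O6 to N4. As drawn, from left to right, this step is a Mumm rearrangement.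

The saddle point and the minima on both sides were optimised at B3LYP-D3(BJ)/def2-SVP, and every other level is a single point on those geometries. How high is the saddle point at the geometry's own level? What do the other two levels give? And what separates the two ends of the step? Unless the sentence names something else, read every energy as electronic energy at B3LYP-D3(BJ)/def2-SVP in the gas phase and every barrier as measured from the reactant at its lowest located minimum.

The answer begins with a 22.1 kcal/mol barrier at B3LYP-D3(BJ)/def2-SVP in the gas phase, in electronic energy, above the reactant at its lowest located minimum. Taking one functional after another, the calculation next has a 22.5 kcal/mol barrier at PBE0-D3(BJ)/def2-SVP//B3LYP-D3(BJ)/def2-SVP in the gas phase, in electronic energy, above the reactant at its lowest located minimum. The third entry for this step is a 24.0 kcal/mol barrier at ωB97X-D/def2-TZVP//B3LYP-D3(BJ)/def2-SVP in the gas phase, in electronic energy, above the reactant at its lowest located minimum.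

Now for the two ends of the step. The starting entry here is a -16.2 kcal/mol reaction energy at B3LYP-D3(BJ)/def2-SVP in the gas phase, in electronic energy, between the reactant and the product, each at its lowest located minimum. The next level yields a -16.8 kcal/mol reaction energy at PBE0-D3(BJ)/def2-SVP//B3LYP-D3(BJ)/def2-SVP in the gas phase, in electronic energy, between the reactant and the product, each at its lowest located minimum. The third level yields a -13.8 kcal/mol reaction energy at ωB97X-D/def2-TZVP//B3LYP-D3(BJ)/def2-SVP in the gas phase, in electronic energy, between the reactant and the product, each at its lowest located minimum.

What remains is the shift of each barrier against the geometry's own level, with the levels in the same order. With B3LYP-D3(BJ)/def2-SVP as the reference, PBE0-D3(BJ)/def2-SVP//B3LYP-D3(BJ)/def2-SVP moves the barrier, counted from the reactant at its lowest located minimum, by no more than 0.4 kcal/mol, in electronic energy in the gas phase: the two values count as about the same. For the third level, with B3LYP-D3(BJ)/def2-SVP as the reference, ωB97X-D/def2-TZVP//B3LYP-D3(BJ)/def2-SVP gives a barrier, counted from the reactant at its lowest located minimum, that is 1.9 kcal/mol higher, in electronic energy in the gas phase.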